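`CC(C)[C:2]#[N+:9][O-:8].COC[C:6]#[CH:3]`

Two bonds have to be made here, C2-C6 and O8-C3, and two triple bonds have to give way, in `CC(C)[C:2]#[N+:9][O-:8].COC[C:6]#[CH:3]>>COC[c:6]1[c:2](C(C)C)[n:9][o:8][cH:3]1`. The step drawn here, read from left to right, is a 1,3-dipolar cycloaddition of a nitrile oxide to an alkyne. On the left stands the nitrile oxide, a chain of three atoms: C2, N9 and O8. C2 is triple-bonded to N9 and carries an isopropyl group, N9 bears a formal positive charge, and O8, bonded to N9 alone, bears a formal negative charge. The partner is a small ether with a terminal alkyne: C3 carries one hydrogen and is triple-bonded to C6, and C6 carries a methoxymethyl group. On the right stands one neutral molecule, an isoxazole, a five-membered ring made up of C2, N9, O8, C3 and C6. The new bond C2-C6 joins the carbon with the isopropyl group to the carbon with the methoxymethyl group, and these two groups stand on neighbouring ring atoms. The new bond O8-C3 joins the oxygen to the ring carbon that bears hydrogen. C2-N9 and C6-C3, drawn triple on the left, are ring bonds on the right. Both reactants end up whole in the one product, with no by-product. The comparison is of electronic energies in the gas phase; by reaction energy is meant the difference between the separate, relaxed molecules of the two sides; one set of geometries, optimised at B3LYP-D3(BJ)/def2-SVP, serves both levels. For this step the calculation gives a reaction energy of -83.3 kcal/mol at B3LYP-D3(BJ)/def2-SVP and of -84.4 kcal/mol at ωB97M-V/def2-TZVP, a shift of -1.1 kcal/mol. Among the 231 steps counted for this class, the shift has its median at -3.5 kcal/mol; -4.5 kcal/mol to -2.6 kcal/mol holds eight of ten; this step is among those counted and lies over that span. As to a further step of the class, the class's rule gives its reaction energy at ωB97M-V/def2-TZVP as the one at B3LYP-D3(BJ)/def2-SVP less 3.5 kcal/mol, give or take 1.0 kcal/mol, as far as that span reaches from the median; such a margin covers the move from one level to the other and says nothing of the error left at the second. Applied to this step, the rule turns -83.3 kcal/mol into -86.8 kcal/mol (less 3.5 kcal/mol); the calculation at ωB97M-V/def2-TZVP has -84.4 kcal/mol, 2.4 kcal/mol away, outside the margin.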